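The question is how high the barrier of this step stands at each of three levels of theory, and by how much the number differs from level to level.

In `COC(=O)[N:3]=[N+:8]=[N-:1].C[C:2]#[C:7]C1CCC1>>COC(=O)[n:3]1[n:8][n:1][c:7](C2CCC2)[c:2]1C`, the ester group sits on N3, one end of the azide chain N3, N8, N1. As drawn, N8 bears the formal positive charge and N1, at the other end of the chain, the formal negative charge. The alkyne carbon C2 bears a methyl group, and the alkyne carbon C7 bears a cyclobutyl group, a four-membered ring as drawn. The two new bonds are N3-C2 and N1-C7. They close a five-membered ring of N3, N8, N1, C7 and C2, in which the ester group and the methyl group stand on neighbouring atoms. The step drawn here, read from left to right, is a 1,3-dipolar cycloaddition of an azide to an alkyne.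

At the saddle point the reacting atoms form a ring of five atoms. The saddle point and the minima on both sides were optimised at B3LYP-D3(BJ)/def2-SVP, and each other level named here is a single point on those geometries. How high is the saddle point above the separated molecules? What do the two single points give for the same structures?

The level is B3LYP-D3(BJ)/def2-SVP in the gas phase, the energies are given in electronic energy and a barrier is counted from the separated molecules, unless something else is named. For the saddle point the calculation gives a 14.1 kcal/mol barrier at B3LYP-D3(BJ)/def2-SVP in the gas phase, in electronic energy, above the separated molecules. The first single point yields a 12.4 kcal/mol barrier at B3LYP-D3(BJ)/6-31G(d)//B3LYP-D3(BJ)/def2-SVP in the gas phase, in electronic energy, above the separated molecules. The second single point, with another functional and another basis set, comes to a 22.8 kcal/mol barrier at ωB97X-D/def2-TZVP//B3LYP-D3(BJ)/def2-SVP in the gas phase, in electronic energy, above the separated molecules.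

Now the reaction energies, for the same three levels in the same sequence. The optimised minima give a -67.6 kcal/mol reaction energy at B3LYP-D3(BJ)/def2-SVP in the gas phase, in electronic energy, between the separate, relaxed molecules of the two sides. The first single point yields a -69.1 kcal/mol reaction energy at B3LYP-D3(BJ)/6-31G(d)//B3LYP-D3(BJ)/def2-SVP in the gas phase, in electronic energy, between the separate, relaxed molecules of the two sides. The second comes to a -65.2 kcal/mol reaction energy at ωB97X-D/def2-TZVP//B3LYP-D3(BJ)/def2-SVP in the gas phase, in electronic energy, between the separate, relaxed molecules of the two sides.

How far does each single point stand from the barrier at the level of the geometries? Taking the levels in the same sequence, in electronic energy in the gas phase, the change from B3LYP-D3(BJ)/def2-SVP to B3LYP-D3(BJ)/6-31G(d)//B3LYP-D3(BJ)/def2-SVP lowers the barrier, counted from the separated molecules, by 1.7 kcal/mol. For the remaining level, in electronic energy in the gas phase, the change from B3LYP-D3(BJ)/def2-SVP to ωB97X-D/def2-TZVP//B3LYP-D3(BJ)/def2-SVP raises the barrier, counted from the separated molecules, by 8.7 kcal/mol.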